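Trust nothing yet; the drawing comes first. The reaction as drawn is `C=C[C:9]#[N+:6][O-:8].CN(c1ccccc1)[C:2]#[N:4]>>C=C[c:9]1[n:6][o:8][c:2](N(C)c2ccccc2)[n:4]1`. On the left-hand molecule, C9 carries a vinyl group and is joined by a triple bond to N6; N6 bears the formal positive charge and holds O8, which bears the formal negative charge. On the right-hand molecule, C2 is joined by a triple bond to N4, and the other bond of C2 goes to an amine nitrogen that carries a methyl group and a phenyl ring. N4 and O8 carry no further group.

As drawn, from left to right, this step is a 1,3-dipolar cycloaddition of a nitrile oxide to a nitrile.

The new bonds are C9-N4 and O8-C2. The product as drawn holds a five-membered ring. That ring keeps the vinyl group on C9 and the amine nitrogen on C2. The methyl group, the phenyl ring and the vinyl group keep all their atoms as drawn.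

The path itself needs numbers, and a sceptic wants their terms stated. For what follows, barriers are counted from the complex of the two partners; unless something else is named they are given in electronic energy, in the gas phase, at B3LYP-D3(BJ)/def2-SVP. For the bonds, the charges are IAO charges and the bond orders are of Wiberg's kind, in the IAO basis.

Take C9-N4 and O8-C2 on the climb: how long are they, and what bond order do they carry? 25% into the stretch of the path in which the bonds change, the electronic energy at B3LYP-D3(BJ)/def2-SVP in the gas phase stands at 17.0 kcal/mol above the complex of the two partners; C9-N4 is 2.04 Å long (bond order 0.29), O8-C2 is 2.39 Å long (0.16).

Where, then, does the transition state lie? The transition state comes at 26% of the stretch of the path in which the bonds change. How high does it stand? The calculation gives a 17.1 kcal/mol barrier in electronic energy above the complex of the two partners at B3LYP-D3(BJ)/def2-SVP in the gas phase. The second opinion a sceptic asks for is a 19.1 kcal/mol barrier in electronic energy above the complex of the two partners at ωB97M-V/def2-TZVP//B3LYP-D3(BJ)/def2-SVP in the gas phase. And how far have the bonds come at that point? Judged by how far the bond changes have come at the transition state, 20% on average (under 40% early, over 60% late), the transition state is early; the per cent of the stretch says where it lies on the way, which is another measure.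

Do C9-N4 and O8-C2 change together or one after the other? Along the path C9-N4 changes before O8-C2. At which per cent of the stretch is each of them half changed? C9-N4 is half changed at 42% of the stretch of the path in which the bonds change. O8-C2 is half changed at 67% of that stretch. The path has a single stage.

Back to C9-N4 and O8-C2, past the saddle point: how long are they now, and what bond order do they carry? 73% into the stretch of the path in which the bonds change, the electronic energy at B3LYP-D3(BJ)/def2-SVP in the gas phase stands at 15.8 kcal/mol below the complex of the two partners; C9-N4 is 1.43 Å long (bond order 1.06), O8-C2 is 1.87 Å long (0.64). At 73% of that stretch the path is not yet at its end: the energy there lies 35.4 kcal/mol above the minimum at the product end of the path. The whole step has a reaction energy in electronic energy between the minima at the two ends of the path at B3LYP-D3(BJ)/def2-SVP in the gas phase that comes to -51.2 kcal/mol.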